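The bonds to be made in `[CH2:8]=[O+:2][O-:7].Fc1cccc([CH:9]=[CH2:5])c1>>Fc1cccc([C@H:9]2[CH2:8][O:2][O:7][CH2:5]2)c1` are C8-C9 and O7-C5. The step drawn here, read from left to right, is a 1,3-dipolar cycloaddition of a carbonyl oxide to an alkene. The left side holds two separate molecules. One of them, `[CH2:8]=[O+:2][O-:7]`, is the carbonyl oxide: an open chain of three heavy atoms in which the methylene carbon C8 is double-bonded to O2, O2 bears the formal positive charge, and O2 is singly bonded to the terminal O7, which bears the formal negative charge. The other, `Fc1cccc([CH:9]=[CH2:5])c1`, is the alkene, with a double bond between C9 and C5. The right side holds one neutral molecule, `Fc1cccc([CH:9]2[CH2:8][O:2][O:7][CH2:5]2)c1`, a saturated five-membered ring of three carbon atoms and two adjacent oxygen atoms, with an aromatic ring as its one substituent. C8-O2 drops to a single bond, and C9-C5 drops to a single bond. No pair of bonded atoms comes apart on the product side. The formal charges on O2 and O7 are gone there. C9 carries one hydrogen and the aromatic ring, whose fluorine stands meta to C9. C8 and C5 are methylene carbons, with two hydrogens each. Both reaction energies are taken between the separate, relaxed molecules of the two sides, the reactant side's energy being taken off the product side's; a single level serves throughout, B3LYP-D3(BJ)/def2-SVP in the gas phase, for geometries and harmonic frequencies too; the class is one in which two molecules become one. The correction of this step is +5.4 kcal/mol: its reaction energy is -64.6 kcal/mol in electronic energy and -59.2 kcal/mol with zero-point energy. Every vibration keeps some energy even at absolute zero, its zero-point energy; where two molecules join, part of their translation and rotation turns into new vibrations, which add to the product side's zero-point energy. Whatever the class, over 22,029 computed steps in which two molecules become one, the largest with 28 non-hydrogen atoms, the middle one of the corrections is +4.5 kcal/mol; four in five stay between +3.4 kcal/mol and +5.6 kcal/mol; for a similar step of a class not counted here: add 4.5 kcal/mol to its electronic reaction energy; margin 1.1 kcal/mol. That margin comes from the classes counted, most of them cycloadditions, and holds less often outside them. The 241 steps counted for this class have their median correction at +5.1 kcal/mol, and four in five of the corrections lie between +4.5 kcal/mol and +5.5 kcal/mol; this step lies inside that range. With the class known, add 5.1 kcal/mol to a further step's electronic reaction energy to get the one with zero-point energy, with a margin of 0.6 kcal/mol (how far that range reaches from its median); both margins are on the correction between the two kinds of energy, neither on the level's own error. On this step the coarser rule gives -60.1 kcal/mol against -59.2 kcal/mol computed: 0.9 kcal/mol apart, inside the coarser rule's margin of 1.1 kcal/mol. Worked with the class's median, -64.6 kcal/mol plus 5.1 kcal/mol comes to -59.5 kcal/mol, 0.3 kcal/mol from the computed -59.2 kcal/mol, inside the class's margin of 0.6 kcal/mol; of the two the class's rule lands nearer.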